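Here is the step on the board, as drawn: `CO[C:7](=O)[CH-:4]S(C)(=O)=O.Br[C:1](=[CH2:3])[CH:6]=[O:5]>>CO[C:7](=O)[C@@H:4](S(C)(=O)=O)[CH2:3]/[C:1](Br)=[CH:6]/[O-:5]`.

The forecaster reasoned that the carbanion at C4 would attack the terminal alkene carbon C3. It reasoned that the pi electrons would be pushed through C1 toward the carbonyl and would end as an enolate over C6 and O5. The forecaster judged the acceptor very electrophilic because the aldehyde was small and strongly withdrawing. It expected the bromine on C1 to pull further density out of the alkene. The forecaster pictured the negative charge spread over the ester carbonyl and the sulfonyl oxygens and expected the anion to give it up reluctantly. The forecaster inferred its free energy barrier by setting the strong acceptor against the doubly stabilized donor. It reasoned that so willing an acceptor would bring the transition state before the midpoint of bond formation. It reasoned that the new bond would still be long at the saddle point. The forecaster concluded that the transition state would be early.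

Let us leave that on the left of the board and read the drawing for ourselves. C4 bears the formal negative charge, and it is bonded to the ester carbon C7 and to the sulfur of the methylsulfonyl group. C7 carries a methoxy group and a carbonyl oxygen. In the other molecule, C1 carries the bromine and is double-bonded to the methylene end C3. C1 is also joined to the aldehyde carbon C6, which is double-bonded to O5. On the product side we draw C4-C3 as the one new bond. C3-C1 drops to a single bond, C1-C6 rises to a double bond and C6-O5 drops to a single bond, with the negative charge on O5. C4 keeps its hydrogen, and the bromine stays on C1.

As drawn, from left to right, this step is a conjugate addition to an unsaturated carbonyl compound.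

Partner A is `CO[C:7](=O)[CH-:4]S(C)(=O)=O`, which bears C4 and C7, and partner B is `[CH2:3]=[C:1](Br)[CH:6]=[O:5]`, which bears C1, C3, O5 and C6.

Now we turn to the calculation and walk along the path. The saddle point of this step has a single imaginary frequency of 213i cm-1. How long is the new bond at each place we can pin down? The product end gives us C4-C3 at 1.57 Å at the product end of the path. The saddle point gives us C4-C3 at 2.31 Å at the transition state. The forecast of 2.25 Å for C4-C3 was 0.06 Å too short, which counts as a hit.

We need one definition on the board before going further: by bond order is meant the Wiberg bond order in the IAO basis, by charge the IAO charge, at B3LYP-D3(BJ)/ma-def2-SVP (with p functions on hydrogen). How far has charge moved from one molecule to the other? For the attacking carbon we see a charge of -0.69 e on C4 at the reactant end of the path and a charge of -0.58 e on C4 at the transition state. For the carbon under attack we see a charge of -0.21 e on C3 at the reactant end of the path and a charge of -0.19 e on C3 at the transition state. Between the molecules, partner A has given up 0.34 e of charge at the transition state, and partner B has taken up 0.34 e of charge at the transition state.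

And how far have the bonds come? C4-C3 has made 31% of its change in bond order at the transition state, with a C4-C3 bond order of 0.31. Within partner B we read a C3-C1 bond order of 1.53, a C1-C6 bond order of 1.23 and a C6-O5 bond order of 1.65. Within partner A we read a C7-C4 bond order of 1.17. As to the look of the saddle point, the blind forecast that the transition state would be early holds: this is an early transition state.

That leaves the energies, and we agree on terms before writing any down: unless something else is named, an energy here is a free energy (low modes after Grimme, 1 atm) at ωB97M-V/def2-TZVP on geometries from B3LYP-D3(BJ)/ma-def2-SVP (with p functions on hydrogen) in a conductor-like polarizable continuum model of dimethyl sulfoxide, and a barrier is counted from the separated molecules; the geometries were optimised in that medium too. What do the frontier orbitals of the separate molecules look like? Partner A has the HOMO of partner A at -5.7 eV at B3LYP-D3(BJ)/ma-def2-SVP (with p functions on hydrogen), and partner B has the LUMO of partner B at -2.5 eV at B3LYP-D3(BJ)/ma-def2-SVP (with p functions on hydrogen). The gap from the HOMO of partner B to the LUMO of partner A at B3LYP-D3(BJ)/ma-def2-SVP (with p functions on hydrogen), 7.9 eV, is larger than the gap from the HOMO of partner A to the LUMO of partner B at B3LYP-D3(BJ)/ma-def2-SVP (with p functions on hydrogen), 3.2 eV.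

How do the energies of the saddle point divide between the two molecules? The electronic distortion energy of partner B at B3LYP-D3(BJ)/ma-def2-SVP (with p functions on hydrogen) in a conductor-like polarizable continuum model of dimethyl sulfoxide, 5.0 kcal/mol, is larger than that of partner A, 3.0 kcal/mol. Next comes an electronic interaction energy of -12.3 kcal/mol between the two distorted partners at the transition state at B3LYP-D3(BJ)/ma-def2-SVP (with p functions on hydrogen) in a conductor-like polarizable continuum model of dimethyl sulfoxide.

And the step as a whole, from one side of the arrow to the other? Here we write down a reaction energy of -4.2 kcal/mol in free energy (low modes after Grimme, 1 atm) between the separate, relaxed molecules of the two sides at ωB97M-V/def2-TZVP//B3LYP-D3(BJ)/ma-def2-SVP (with p functions on hydrogen) in a conductor-like polarizable continuum model of dimethyl sulfoxide.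

One question remains on the board: how high is the climb? On the geometries optimised at B3LYP-D3(BJ)/ma-def2-SVP (with p functions on hydrogen), the saddle point's and those of the minima on both sides, the barrier in free energy (low modes after Grimme, 1 atm) above the separated molecules in a conductor-like polarizable continuum model of dimethyl sulfoxide comes to 10.6 kcal/mol at B3LYP-D3(BJ)/ma-def2-SVP (with p functions on hydrogen), 16.8 kcal/mol at M06-2X/def2-TZVP, 12.6 kcal/mol at PBE0-D3(BJ)/def2-TZVP, 16.9 kcal/mol at ωB97X-D/def2-TZVP and 17.0 kcal/mol at ωB97M-V/def2-TZVP. The blind forecast of 13.0 kcal/mol for the barrier in free energy (low modes after Grimme, 1 atm) above the separated molecules at ωB97M-V/def2-TZVP//B3LYP-D3(BJ)/ma-def2-SVP (with p functions on hydrogen) in a conductor-like polarizable continuum model of dimethyl sulfoxide was 4.0 kcal/mol too low.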